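I begin with the bonds that have to be made and broken in `N(C[C:8]#[CH:1])C(=O)Nc1cccc(CNCc2ccc(cc2)OC)c1.Fc1ccc(cc1)C[N:7]=[N+:4]=[N-:3]>>c1c(ccc(c1)CNCc1cccc(c1)NC(NC[c:8]1[cH:1][n:3][n:4][n:7]1Cc1ccc(F)cc1)=O)OC`. C1-N3 forms. C8-N7 forms. C1 is the terminal alkyne carbon of the substrate and carries a hydrogen. C8 is the inner alkyne carbon and carries the methylene group that links it to a urea nitrogen. N3 is the terminal nitrogen of the fluorobenzyl azide. N7 is the azide nitrogen that carries the benzyl carbon. N4 stands between them. Nothing here is drawn as a bond broken outright. C1-C8 is a triple bond in the substrate, and N4-N3 is a double bond in the azide as drawn. In the product both of them belong to the new ring. That ring has five members. The drawing shows a cycloaddition of an azide to a terminal alkyne that gives the 1,5-triazole.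

I commit to my questions now. Which pair of atoms stands closer at the transition state, C1 and N3 or C8 and N7? How much bond order does each new bond have there? What has become of the triple bond and the double bond? Which partner gives electrons? How high does the barrier lie, and where does the step finish? Energies and geometries were produced by the neural network potential OrbMol v2. The potential approximates ωB97M-V with def2-TZVPD. Geometries and energies both include a correction from a small network trained on like steps at the potential's target DFT level.

I take the distances now. C8-N7 at the saddle, 2.19 Å, is longer than C1-N3, 2.11 Å. For scale, I set beside these C1-N3 measuring 1.36 Å at the product end of the path and C8-N7 measuring 1.35 Å at the end of the path.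

Distances give me no bond order, so I need that next. A word on terms: GFN2-xTB provided both the charges and the Wiberg bond orders. The two new bonds appear as C1-N3 with a bond order of 0.29 in the transition structure and C8-N7 with a bond order of 0.22. I turn to the two multiple bonds, and the computation finds C1-C8 with a bond order of 2.58 and N4-N3 with a bond order of 2.06.

Now the question of electrons. The substrate has given up electron density at the transition state, and the fluorobenzyl azide has taken up electron density at the saddle point.

That leaves the energies. The scale is gas-phase electronic energy, from the complex of both partners. For this step the calculation returns a 24.0 kcal/mol barrier. The balance of the whole step is an energy change of -70.1 kcal/mol, from the first minimum to the last. The start is one located arrangement of the partners, in one conformer, which need not be the lowest.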